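Which bonds have to be made and broken in `CC(C)[C:2]#[N+:8][CH-:9]/[CH:6]=[N:3]/C>>CC(C)[c:2]1[n:3](C)[cH:6][cH:9][n:8]1`?

As drawn, from left to right, this step is a ring closure of a C-imidoyl nitrile ylide to an imidazole.

One bond has to be made, C2-N3, and the drawing breaks none. On the left stands one open-chain molecule, a nitrile ylide, with C2 and N3 at the two ends of the reacting chain. C2 carries an isopropyl group and is triple-bonded to N8, which bears the positive formal charge. The negative formal charge sits on C9, and C9 and C6 each carry one hydrogen. N3 is double-bonded to C6 and carries a methyl group. On the right stands again one molecule, a five-membered ring of three carbons and two nitrogens. Closing C2-N3 makes that ring. In the same step, taking one Kekulé drawing of the ring, C6-N3 drops to a single bond and C9-C6 rises to a double bond, while C2-N8, triple on the left, drops to a double bond. The imidazole is drawn neutral.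

In this class one molecule becomes another; a single level serves throughout, B3LYP-D3(BJ)/def2-SVP in the gas phase, for geometries and harmonic frequencies too; for both reaction energies the reactant side's energy is taken off the product side's: a difference between the reactant and the product, each at its lowest located minimum; free energies are for ideal gases at 298.15 K, each species at 1 atm; the entropy term of a correction is minus that temperature times the change of entropy, so a loss of entropy gives it a plus sign. The electronic reaction energy of this step, -58.2 kcal/mol, becomes -54.6 kcal/mol in free energy: the correction amounts to +3.6 kcal/mol. The entropy term alone comes to +1.7 kcal/mol: as many molecules leave as entered, and what changes is mostly vibration; beside the entropy term stands +1.9 kcal/mol of zero-point energy and thermal enthalpy. Over 17,607 computed steps of every class in which one molecule becomes another (up to 26 non-hydrogen atoms), the corrections have +0.1 kcal/mol as their median, and four in five of them lie from -1.6 kcal/mol to +3.1 kcal/mol; for a step whose class is not counted, that gives the rule by the count of molecules: the electronic reaction energy as it stands, margin 3.0 kcal/mol. The 77 steps counted for this class have their median correction at +4.9 kcal/mol, and four in five of the corrections lie between +3.8 kcal/mol and +5.8 kcal/mol; this step lies under that range. On a further step of the class the estimate of the reaction energy in free energy is its electronic reaction energy plus 4.9 kcal/mol, with a margin of 1.1 kcal/mol, that range's farthest reach from its median, which covers at least four in five of the counted steps; the margins told here describe the correction's spread, not the reaction energy's accuracy. Here the rule by the count of molecules leaves -58.2 kcal/mol as it stands, and the calculation gives -54.6 kcal/mol: a gap of 3.6 kcal/mol, outside that rule's margin of 3.0 kcal/mol. With the class known, -58.2 kcal/mol plus 4.9 kcal/mol comes to -53.3 kcal/mol, which leaves 1.3 kcal/mol to the computed -54.6 kcal/mol, outside the class's margin of 1.1 kcal/mol; on this step the class's rule is the closer of the two. With the geometries unchanged, a better level, ωB97M-V/def2-TZVP, gives this step an electronic reaction energy of -65.8 kcal/mol.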